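`COC(=O)[N-:4]/[N+:9](C)=[N:5]/C.C[C:2]#[CH:6]`

You have two new bonds to find, N5-C6 and N4-C2, in this reaction: `COC(=O)[N-:4]/[N+:9](C)=[N:5]/C.C[C:2]#[CH:6]>>COC(=O)[N:4]1[N:9](C)[N:5](C)[CH:6]=[C:2]1C`. The step drawn here, read from left to right, is a 1,3-dipolar cycloaddition of an azimine to an alkyne. What are the two molecules on the left? The azimine `C/[N:5]=[N+:9](\C)[N-:4]C(=O)OC` is a chain of three nitrogens, N5, N9 and N4, and the alkyne `[CH:6]#[C:2]C` is propyne. In the chain, N5-N9 is drawn as a double bond, N9 carries the formal positive charge and N4 the formal negative charge. N5 bears a methyl group, N9 bears a second methyl group, and N4 bears a methoxycarbonyl group. In propyne, C2 bears the methyl group and C6 is the terminal carbon with its hydrogen. What stands on the right? One molecule, `COC(=O)[N:4]1[C:2](C)=[CH:6][N:5](C)[N:9]1C`, a five-membered ring of three nitrogens and two carbons. Which end of the chain bonds to which carbon? N5 bonds to the terminal C6, and N4 bonds to C2. What is gone? No bond is drawn as lost outright: N5-N9 drops to a single bond, and C6-C2, a triple bond in propyne, is a double bond in the ring. And the formal charges? The product is drawn neutral at every atom. In this class two molecules become one; a single level serves throughout, B3LYP-D3(BJ)/def2-SVP in the gas phase, for geometries and harmonic frequencies too; both reaction energies are differences between the separate, relaxed molecules of the two sides, product side less reactant side. A correction of +4.5 kcal/mol leads from this step's reaction energy of -64.1 kcal/mol in electronic energy to -59.6 kcal/mol with zero-point energy. Zero-point energy is what vibrations hold even at absolute zero; one molecule made from two has more vibrations than the two had together. Class aside, over 22,029 computed steps in which two molecules become one, none larger than 28 non-hydrogen atoms, the middle one of the corrections is +4.5 kcal/mol; four in five stay between +3.4 kcal/mol and +5.6 kcal/mol; for a step whose class is not counted, that gives: electronic reaction energy plus 4.5 kcal/mol, margin 1.1 kcal/mol. That margin comes from the classes counted, most of them cycloadditions, and holds less often outside them. Counting this class alone, 413 steps give a median correction of +4.1 kcal/mol, four in five between +3.6 kcal/mol and +4.5 kcal/mol; this step lies at the upper end of that range. The finer rule puts the reaction energy with zero-point energy of a further step of the class at its electronic reaction energy plus 4.1 kcal/mol, margin 0.5 kcal/mol (how far that range reaches from its median); such a margin covers the correction alone and says nothing of how accurate either reaction energy is. For this step the coarser estimate, -59.6 kcal/mol, meets the computed value to the tenth. With the class known, -64.1 kcal/mol plus 4.1 kcal/mol comes to -60.0 kcal/mol, which leaves 0.4 kcal/mol to the computed -59.6 kcal/mol, inside the class's margin of 0.5 kcal/mol; the nearer estimate is the coarser one.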